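`Clc1ccc(/[CH:5]=[S+:3]/[O-:9])cc1.C[C:7]#[C:6]CC#N`

Two bonds have to be made, C5-C7 and O9-C6, and this is the reaction as drawn: `Clc1ccc(/[CH:5]=[S+:3]/[O-:9])cc1.C[C:7]#[C:6]CC#N>>C[C:7]1=[C:6](CC#N)[O:9][S:3][C@H:5]1c1ccc(Cl)cc1`.

The step drawn here, read from left to right, is a 1,3-dipolar cycloaddition of a sulfine (a thiocarbonyl oxide) to an alkyne.

Now the atoms, one partner at a time. In the sulfine, C5 carries a hydrogen and the para-chlorophenyl group and is double-bonded to S3, and S3 in turn carries O9. The formal charges as drawn are plus on S3 and minus on O9. In the alkyne, C7 carries the methyl group, C6 carries the cyanomethyl group, and C7-C6 is the triple bond. The chlorine on the aromatic ring and the cyano group are drawn alike on both sides.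

The two outer atoms of the chain C5, S3, O9 have to reach the two alkyne carbons: C5 goes to C7 and O9 goes to C6. The product is a five-membered ring with sulfur and oxygen bonded to each other, and the methyl and cyanomethyl groups sit on its carbon-carbon double bond. Going round that ring, the atoms run S3, C5, C7, C6, O9. C5-S3 drops to a single bond, and C7-C6 goes from a triple bond to a double bond. As drawn, all the atoms stay connected, and sulfur keeps both of its neighbours, C5 and O9.

Convention for these notes: what follows is electronic energy at B3LYP-D3(BJ)/def2-SVP in the gas phase wherever nothing else is named, with each barrier counted from the complex of the two partners. And one for the bonds: charges are IAO charges and bond orders are Wiberg bond orders in the IAO basis.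

The atoms to watch are C5 with C7 and O9 with C6: 2% into the stretch of the path in which the bonds change, the electronic energy at B3LYP-D3(BJ)/def2-SVP in the gas phase stands at 9.5 kcal/mol above the complex of the two partners; C5-C7 is 2.69 Å long (bond order 0.05), O9-C6 is 2.51 Å long (0.06).

Where does the transition state lie? The transition state lies at 39% of the stretch of the path in which the bonds change.

How high is that saddle point? The calculation gives a 17.4 kcal/mol barrier in electronic energy above the complex of the two partners at B3LYP-D3(BJ)/def2-SVP in the gas phase. Next to it stands a 23.9 kcal/mol barrier in electronic energy above the complex of the two partners at ωB97M-V/def2-TZVP//B3LYP-D3(BJ)/def2-SVP in the gas phase.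

How far have the forming bonds come at that saddle point? The two forming bonds have made 30% of their change in bond order at the transition state, on average: by that measure (under 40% early, over 60% late) it is early; where it lies on the way, in per cent of the stretch, is another measure.

And which of C5-C7 and O9-C6 has come further there? At the transition state, C5-C7 and O9-C6 are about equally far along.

Now back to C5 with C7 and O9 with C6: 48% into the stretch of the path in which the bonds change, the electronic energy at B3LYP-D3(BJ)/def2-SVP in the gas phase stands at 16.1 kcal/mol above the complex of the two partners; C5-C7 is 2.14 Å long (bond order 0.45), O9-C6 is 2.01 Å long (0.42).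

The point at 48% of that stretch is not the path's end: its energy stands 67.5 kcal/mol above the minimum at the product end of the path. The step as a whole comes with a reaction energy of -51.4 kcal/mol in electronic energy between the minima at the two ends of the path at B3LYP-D3(BJ)/def2-SVP in the gas phase.

Do C5-C7 and O9-C6 change together or one after the other? Along the path C5-C7 and O9-C6 change together, and the path runs in one stage.

At what point on the path is each of them half changed? C5-C7 is half changed at 51% of the stretch of the path in which the bonds change, and O9-C6 is half changed at 55% of that stretch. A basis as small as def2-SVP describes oxidised sulfur poorly. This step's reaction energy is better taken from ωB97M-V/def2-TZVP, which on the same geometries gives -45.6 kcal/mol.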